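How much does this ring closure care whether the aldehyde's chain carries a benzyl or an isobutyl group?

Take the isobutyl case as drawn: `Br[C:3]([CH:7]=[CH2:8])=[CH2:1].CC(C)CC[CH:4]=[O:2]>>CC(C)CC[C@H:4]1[CH2:8][CH:7]=[C:3](Br)[CH2:1][O:2]1`. The diene `[CH2:8]=[CH:7][C:3](=[CH2:1])Br` brings its two end carbons, C1 and C8, and the aldehyde `CC(C)CC[CH:4]=[O:2]` brings C4 and O2. Two bonds form, C8-C4 and C1-O2, and a ring of six atoms closes, with the bromine staying on C3. In the same step C7-C3 rises to a double bond, and C1-C3, C7-C8 and C4-O2 drop to single bonds.

The benzyl member keeps the same diene and changes the aldehyde to `[O:2]=[CH:4]CCc1ccccc1`. C4 carries a methylene, and that methylene carries the group that differs. The change stands not on an atom that gains a bond but on a neighbour of one. Does a swap out there reach the barrier? Does it reach the transition state? And what about the end of the step?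

For the energies, energies are given in electronic energy at ωB97M-V/def2-TZVP//B3LYP-D3(BJ)/def2-SVP in the gas phase and a barrier is counted from the separated molecules, unless something else is named. Start with the barrier: going from the benzyl member to the isobutyl member lowers the barrier in electronic energy above the separated molecules at ωB97M-V/def2-TZVP//B3LYP-D3(BJ)/def2-SVP in the gas phase by 1.2 kcal/mol, from 28.2 kcal/mol to 27.0 kcal/mol.

Now the transition states. The chain with the group hangs on C4, and the new bond at that atom is C8-C4: how far has it come in each member? Then C1-O2, across the ring: how far has that one come? And what charges sit on C8, C1, C4 and O2? For these questions, the bond orders are of Wiberg's kind, in the IAO basis and the charges are IAO charges, at B3LYP-D3(BJ)/def2-SVP. Setting the two members side by side, the two members are about the same in the share of its change in bond order that C8-C4 has made, the share of its change in bond order that C1-O2 has made, the charge on C8, the charge on C1, the charge on C4 and the charge on O2, all at the transition state. Along the path, the transition state is central in both members.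

The step ends at the ring products `CC(C)CC[C@H]1CC=C(Br)CO1` and `BrC1=CC[C@@H](CCc2ccccc2)OC1`. For this end point, the reaction energy in electronic energy between the separate, relaxed molecules of the two sides at ωB97M-V/def2-TZVP//B3LYP-D3(BJ)/def2-SVP in the gas phase for the isobutyl member, -28.3 kcal/mol, is higher than that for the benzyl member, -29.7 kcal/mol.

One last look, with the method that built the geometries: the barrier in electronic energy above the separated molecules at B3LYP-D3(BJ)/def2-SVP in the gas phase for the benzyl member, 22.2 kcal/mol, is higher than that for the isobutyl member, 20.9 kcal/mol.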